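A: Start from the drawn structures. The methyl member is `[CH2:4]=[C:9](C)/[C:2](N)=[N:6]/C`, the hydroxy member is `[CH2:4]=[C:9](O)/[C:2](N)=[N:6]/C`. The chain runs N6, C2, C9, C4. N6 carries a methyl group, C2 an amino group, and C4 is a methylene end.

B: And the ring closure itself?

A: C4-N6 forms, and a ring of four atoms results, as in `C/[N:6]=[C:2](\N)[C:9](C)=[CH2:4]>>C[N:6]1[CH2:4][C:9](C)=[C:2]1N`. C9-C4 drops to a single bond. C2-C9 rises to a double bond. C2-N6 drops to a single bond.

B: Where does the varied group sit?

A: On C9, the inner carbon next to C4. C9 takes part in two of the bonds that change order, while the new bond closes one atom further out.

B: What would one expect from the structures alone?

A: The forecaster reasoned that the oxygen lone pair would feed into the alkene and stabilize the open chain of the hydroxy member. It reasoned that a C4 enriched in this way would resist the approach of the N6 lone pair. The forecaster thought that this donation would be given up on the way to the transition state, while the new conjugation would be only partly developed. The methyl group was expected to donate weakly and to leave C4 receptive. The forecaster concluded that methyl should close with the lower barrier, and that the gap should be small for a group at an inner position.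

B: Then the energies. On what footing?

A: For everything below, energies are given in electronic energy at ωB97M-V/def2-TZVP//B3LYP-D3(BJ)/def2-SVP in the gas phase, unless something else is named, and a barrier is counted from the minimum at the reactant end of the path. On the order of the two barriers: the blind forecast that the methyl member would have the lower barrier holds: the barrier in electronic energy above the minimum at the reactant end of the path at ωB97M-V/def2-TZVP//B3LYP-D3(BJ)/def2-SVP in the gas phase for the methyl member, 49.3 kcal/mol, is lower than that for the hydroxy member, 56.8 kcal/mol.

B: And the distance between the two?

A: The calculation gives a clear answer: the barrier in electronic energy above the minimum at the reactant end of the path at ωB97M-V/def2-TZVP//B3LYP-D3(BJ)/def2-SVP in the gas phase of the hydroxy member lies 7.5 kcal/mol above that of the methyl member. On its size: the blind forecast of 2.0 kcal/mol for the gap by which the methyl member would lie below the other, both barriers taken in electronic energy above the minimum at the reactant end of the path at ωB97M-V/def2-TZVP//B3LYP-D3(BJ)/def2-SVP in the gas phase, came out 5.5 kcal/mol too small.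

B: Where does each step end?

A: According to the calculation, the reaction energy in electronic energy between the minima at the two ends of the path at ωB97M-V/def2-TZVP//B3LYP-D3(BJ)/def2-SVP in the gas phase for the hydroxy member, 27.5 kcal/mol, is higher than that for the methyl member, 19.3 kcal/mol.

B: Now the transition states. What is meant by charge and bond order?

A: Here by bond order is meant the Wiberg bond order in the IAO basis, by charge the IAO charge, at B3LYP-D3(BJ)/def2-SVP. On position along the path, the transition state is central in both members. Going by the calculation, the two members are about the same in the share of its change in bond order that C4-N6 has made and the charge on N6, all at the transition state.

B: That leaves C4, the atom next to the varied group.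

A: There the calculation finds that the charge on C4 at the transition state of the methyl member, -0.14 e, is more positive than that at the transition state of the hydroxy member, -0.19 e.

B: Does the charge on C4 go along with the barrier here?

A: In this pair the lower barrier in electronic energy above the minimum at the reactant end of the path at ωB97M-V/def2-TZVP//B3LYP-D3(BJ)/def2-SVP in the gas phase goes with the less negative charge on C4 at the transition state.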